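`C[B:4](C)[CH2:5]/[CH:9]=[CH:8]/c1cccnc1`

B4-C8 has to be made and B4-C5 has to be broken, as the labels in this reaction show: `C[B:4](C)[CH2:5]/[CH:9]=[CH:8]/c1cccnc1>>C[B:4](C)[C@H:8](c1cccnc1)[CH:9]=[CH2:5]`. As drawn, from left to right, this step is a 1,3-borotropic shift of an allylboron compound.

Start with the reactant. Boron, B4, carries two methyl groups and the methylene carbon C5, so it has three carbon neighbours and no formal charge. From C5 the chain runs on to C9 and then to C8, with a double bond between C9 and C8, drawn trans. C9 bears one hydrogen. C8 bears one hydrogen and a pyridine ring. That ring has six atoms, and its point of attachment is separated from the ring nitrogen by one further ring carbon. The reactant has no stereocentre as drawn.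

The three carbons C5, C9 and C8 are the whole working part of the molecule, with boron on one end of that chain in the reactant and on the other end in the product. In the same step, C5-C9 rises to a double bond and C9-C8 drops to a single bond. The two methyl groups stay on boron, the pyridine ring stays on C8, and the ring nitrogen takes part in none of the bonds that change. Each of the three chain carbons keeps the hydrogens it started with. Reactant and product are isomers, with nothing added and nothing lost.

In the product, C8 bears boron, a hydrogen, the pyridine ring and a vinyl group. Those are four different substituents, and C8 is drawn as a stereocentre with one defined configuration. C5 is now the methylene end of that vinyl group.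

Both barriers count from the reactant at its lowest located minimum, at B3LYP-D3(BJ)/def2-SVP, with geometries and harmonic frequencies of that level, as an ideal gas at 298.15 K and 1 atm; in this class one molecule passes through the saddle point. Added here are the changes in zero-point energy and thermal enthalpy and the entropy term, which is minus the temperature times the change in entropy. In electronic energy 16.5 kcal/mol, in free energy 20.2 kcal/mol: this reaction's correction comes to +3.7 kcal/mol. The entropy term alone comes to +3.6 kcal/mol: a single molecule keeps its translation and nearly all its rotation on the way to the saddle point. Four in five of 131 counted reactions of the class show a correction from +1.4 kcal/mol to +4.1 kcal/mol, median +2.8 kcal/mol; here it lies inside that range. A margin of 1.4 kcal/mol around the electronic barrier plus 2.8 kcal/mol took in at least four in five of these reactions: keep it for a further reaction. 16.5 kcal/mol plus 2.8 kcal/mol makes 19.3 kcal/mol; computed: 20.2 kcal/mol; the gap, 0.9 kcal/mol, lies inside the margin.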